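`C[C:5]#[N+:2][O-:6].Fc1ccc([C:3](c2ccccc2)=[S:9])cc1`

The ring to watch has five atoms, C5, N2, O6, C3 and S9, and they stand in this drawing: `C[C:5]#[N+:2][O-:6].Fc1ccc([C:3](c2ccccc2)=[S:9])cc1>>C[C:5]1=[N:2][O:6][C@@:3](c2ccccc2)(c2ccc(F)cc2)[S:9]1`. The step drawn here, read from left to right, is a 1,3-dipolar cycloaddition of a nitrile oxide to a thiocarbonyl group.

Left side, two separate molecules. The nitrile oxide supplies three ring atoms in a row: C5 triple-bonded to N2, and N2 singly bonded to O6. Its formal charges are plus on N2 and minus on O6. C5 carries a methyl group. The thiocarbonyl compound supplies the other two ring atoms, with C3 double-bonded to S9. C3 carries two aryl rings: a plain phenyl and a phenyl with fluorine para to C3.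

Right side, one molecule, with one five-membered ring and no formal charges. Two bonds are new: C5-S9 joins the carbon end of the nitrile oxide to sulfur, and O6-C3 joins its oxygen end to the thiocarbonyl carbon. S9-C3 drops to a single bond. C5-N2 is triple on the left and double on the right, and it is the one double bond in the new ring. O6 has one bond on the left and two on the right, and S9 is terminal on the left and bonded to both C3 and C5 on the right. C3 has three neighbours on the left and four on the right: O6, S9 and the two different aryl rings. That makes it a stereocentre, and the drawing gives it one defined configuration.

Both reaction energies are taken between the separate, relaxed molecules of the two sides, the reactant side's energy being taken off the product side's; the class is one in which two molecules become one; energies, geometries and harmonic frequencies alike come from B3LYP-D3(BJ)/def2-SVP, gas phase. For this step the calculation gives a reaction energy of -33.5 kcal/mol in electronic energy and of -31.0 kcal/mol with zero-point energy: its correction is +2.5 kcal/mol. Zero-point energy is what vibrations hold even at absolute zero; two molecules end as one, so free motion has turned into further vibrations, and the product side holds more zero-point energy. Over 22,029 computed steps of every class in which two molecules become one (up to 28 non-hydrogen atoms), around a median of +4.5 kcal/mol, four in five of the corrections lie from +3.4 kcal/mol to +5.6 kcal/mol; for a similar step of a class not counted here: add 4.5 kcal/mol to its electronic reaction energy; margin 1.1 kcal/mol. That count is mostly of cycloadditions, though, and a whole class of any kind can lie outside its margin. For the 71 steps counted in this class alone the correction has a median of +3.1 kcal/mol and spans +2.5 kcal/mol to +4.1 kcal/mol in four cases of five; the step told here stands at the lower end of that range. With the class known, add 3.1 kcal/mol to a further step's electronic reaction energy to get the one with zero-point energy, with a margin of 1.0 kcal/mol (how far that range reaches from its median); it is the correction's spread that the margin measures: how accurate the reaction energy is at this level is another matter. On this step the coarser rule gives -29.0 kcal/mol against -31.0 kcal/mol computed: 2.0 kcal/mol apart, outside the coarser rule's margin of 1.1 kcal/mol. Worked with the class's median, -33.5 kcal/mol plus 3.1 kcal/mol comes to -30.4 kcal/mol, 0.6 kcal/mol from the computed -31.0 kcal/mol, inside the class's margin of 1.0 kcal/mol; the nearer estimate is the class's. This step's electronic reaction energy is better taken from ωB97M-V/def2-TZVP, which on the same geometries gives -42.3 kcal/mol.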